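Look at the drawing and read off which groups sit on the reacting atoms: `C/[C:5](O)=[C:8](/N)C[NH:1][CH:7]=O>>C[C@@:5](O)([CH:7]=O)[C@:8]1(N)C[NH:1]1`. A carbon-carbon bond forms, a carbon-nitrogen bond forms, a carbon-nitrogen bond breaks and a carbon-carbon double bond becomes a single bond: this step and the other members of its class, steps that start from one molecule, taken from two public data sets and computed anew, share this pattern of bonds. For the class it counts which bonds change and which of them share an atom, nothing else in the molecule; no member has more than 10 non-hydrogen atoms.

What does the reactant carry at these atoms? In its C5-C8 double bond, C5 bears a methyl group and a hydroxyl group, while C8 bears an amino group and a methylene carbon. That methylene carbon is joined to N1, an amide nitrogen with one hydrogen and a formyl group, and the carbon of that formyl group is C7. So the open chain has the double bond at one end and the formamide at the other.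

Which bonds change? N1-C7 breaks and C5-C7 forms, which carries the formyl group from the nitrogen to C5. N1-C8 forms in the same step, and C5-C8 drops to a single bond. Where do the reacting atoms stand at the saddle point? C5, C7, N1 and C8 form a ring of four atoms there.

And what is new in the product? It has a three-membered ring made of C8, N1 and the methylene carbon. C5 now bears the formyl group, and C8 now bears N1.

Barriers from the minimum at the reactant end of the path, in electronic energy, in the gas phase, on geometries optimised at B3LYP-D3(BJ)/def2-SVP. This step's barrier is 59.4 kcal/mol at M06-2X/def2-TZVP and 56.0 kcal/mol at ωB97M-V/def2-TZVP: it moves by -3.4 kcal/mol. Its class, 182 steps computed alike, has a median of -1.1 kcal/mol for that change, with eight of ten from -2.2 kcal/mol to -0.2 kcal/mol: this step lies under the lower end of that span. In eight of ten or more of these steps the class's median, added to the barrier at M06-2X/def2-TZVP, gave the barrier at ωB97M-V/def2-TZVP to within 1.1 kcal/mol: on a next step of the class computed alike allow for that much. If nothing is added, this step's barrier at M06-2X/def2-TZVP is 3.4 kcal/mol off the one at ωB97M-V/def2-TZVP; with the median added the sum reads 58.3 kcal/mol and misses by 2.3 kcal/mol: outside the allowance. This step is one of the 182 steps counted.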